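`COC[N:3]=[N+:2]=[N-:1].FC(F)(F)OC[C:6]#[CH:8]>>COC[n:3]1[n:2][n:1][cH:8][c:6]1COC(F)(F)F`

`COC[N:3]=[N+:2]=[N-:1].COC(=O)OC[C:6]#[CH:8]>>COC[n:3]1[n:2][n:1][cH:8][c:6]1COC(=O)OC`

The pair shown is made of two reactions of a single class: from left to right as drawn, a 1,3-dipolar cycloaddition of an azide to an alkyne each time.

Same in both reactions: the left-hand side holds the azide, with its methoxymethyl chain on N3, and a terminal alkyne, with hydrogen on C8 and a methylene on C6. The right-hand side of each is one molecule, built on a five-membered ring of N3, N2, N1, C8 and C6. Note for later: the right-hand side has two bonds that the left-hand side lacks, N3-C6 and N1-C8, in the trifluoromethoxy member and the methoxycarbonyloxy member alike. No pair of atoms bonded on the left-hand side is unbonded on the right-hand side. What is gone is the C6-C8 triple bond, as C6-C8 is a ring bond on the right-hand side, and the formal charges on N2 and N1.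

The one changed group: trifluoromethoxy in the trifluoromethoxy member, methoxycarbonyloxy in the methoxycarbonyloxy member. Each hangs through its oxygen from the methylene on C6, on both sides of the arrow. On the right-hand side, that C6 is the ring atom between N3 and C8. The group itself stands further off, on no atom whose bonds change and next to none: the methylene lies in between.

The same structures, those optimised in the gas phase, are used in both media; reaction energies are ranked with their signs, the more negative being the lower, and not ranked at 1.0 kcal/mol or less apart; only the medium changes; the reaction energies stay electronic and at B3LYP-D3(BJ)/def2-SVP; right-hand side less left-hand side, taken between the separate, relaxed molecules of the two sides: that is either member's reaction energy. In the gas phase, -77.9 kcal/mol is computed as the reaction energy of the trifluoromethoxy member, -80.6 kcal/mol as that of the methoxycarbonyloxy member; the methoxycarbonyloxy member's reaction energy is the lower of the two, by 2.7 kcal/mol. The trifluoromethoxy member has a reaction energy of -78.1 kcal/mol in a conductor-like polarizable continuum model of toluene, the methoxycarbonyloxy member one of -80.3 kcal/mol, so that the methoxycarbonyloxy member lies 2.2 kcal/mol lower. Subtracting the trifluoromethoxy member's reaction energy from the methoxycarbonyloxy member's gives the energy of a formal exchange: the methoxycarbonyloxy member's reaction forwards, the trifluoromethoxy member's backwards. As the medium changes, the trifluoromethoxy member's reaction energy shifts by -0.2 kcal/mol, the methoxycarbonyloxy member's by +0.3 kcal/mol: the difference goes from -2.7 kcal/mol to -2.2 kcal/mol, a change of 0.5 kcal/mol. From 327 reactions of this class 420 pairs were formed and counted: signs aside, the median is 0.6 kcal/mol for a reaction energy's shift and 0.2 kcal/mol for a difference's change, and 0.6 kcal/mol bounds the change in eight pairs out of ten; a lower member can be named in the gas phase in 264 pairs: in the conductor-like model of toluene the same member is lower in 237, the other in none, and the call is too close in 27; this pair was itself counted. On a further pair from this class, take the difference as it stands in the gas phase and use that value in the conductor-like model of toluene: eight pairs out of ten stay within 0.6 kcal/mol; the ranking is kept in 237 of 264 ranked pairs; for a single reaction energy the median shift is 0.6 kcal/mol, two times the difference's 0.2 kcal/mol or more; what is measured is the change of medium, not the error of the continuum model. For this pair the rule is off by 0.5 kcal/mol, a miss within the 0.6 kcal/mol that covers eight pairs in ten; and the methoxycarbonyloxy member keeps the lower reaction energy from the gas phase to the conductor-like model of toluene.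

How often such an estimate holds was counted on some computed cases of the class; for further cases it may hold less often.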